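Notes to self on a blind forecast. The forecaster could see the drawn structures, the list of bonds that change, and what was being asked. It saw nothing from the calculation itself: no energy, no length, no bond order.

What the drawing gives is this. The reactant `C[CH:2]1[O:3]N[C:8](=O)[CH:1]1N` is a ring of five atoms: C2, O3, the ring nitrogen, the carbonyl carbon C8 and C1. C2 carries a methyl group and C1 carries an amino group. With labels the whole step is `C[CH:2]1[O:3]N[C:8](=O)[CH:1]1N>>C/[CH:2]=[CH:1]/N.O=[C:8]1N[O:3]1`. Two ring bonds go: C1-C8 breaks and C2-O3 breaks. A new bond C8-O3 forms, so C8, the nitrogen and O3 end up as a ring of three atoms, `O=[C:8]1N[O:3]1`. What remains of C1 and C2 leaves as `C/[CH:2]=[CH:1]/N`, where C2-C1 rises to a double bond. The reacting atoms C1, C2, O3 and C8 make a ring of four atoms at the transition state.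

Now the forecaster's reasoning, kept short. The forecaster judged the small ring with its carbonyl group and its nitrogen-oxygen bond to be a costly fragment. It reasoned that the products would therefore lie high above the reactant. From that the forecaster inferred that the transition state should look like the products. The forecaster pictured C1-C8 as stretched a long way toward cleavage. It expected the new C8-O3 contact to be closer to its final length than to a non-bonded separation. On the energy, the forecaster argued that the barrier should exceed the reaction energy itself. It reasoned that the cost of building the small ring and of giving up the amide-type conjugation would arrive before the new alkene could pay anything back. The forecaster thought the amino and methyl groups would help only a little.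

Then the calculation, geometry before energy. At the reactant end it gives C1-C8 at 1.54 Å at the reactant end of the path and C2-O3 at 1.44 Å. The saddle point shows lengths of 1.58 Å for C8-O3 and 1.81 Å for C1-C8 and 2.24 Å for C2-O3 at the transition state. For reference, the finished small ring has C8-O3 at 1.32 Å at the product end of the path. The stationary point carries a single imaginary frequency of 603i cm-1, and the path has a single stage.

How far has each bond gone at that point? One convention to fix here: by bond order is meant the Wiberg bond order in the IAO basis, by charge the IAO charge, at B3LYP-D3(BJ)/def2-SVP. In these terms C2-O3 has covered 80% of the way to its product bond order at the transition state, while C8-O3 has covered 55% of the way to its product bond order. For the carbon-carbon ring bond, C1-C8 has covered 42% of the way to its product bond order. As an overall figure, on average the three forming and breaking bonds stand at 59% of their change in bond order. On the two breaking bonds, the bond order of C2-O3 at the transition state, 0.18, is smaller than that of C1-C8, 0.53. As for their sequence, along the path C1-C8 lags behind C2-O3. The future alkene bond shows a C2-C1 bond order of 1.28 at the transition state.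

Charges, for my own later reference. On the oxygen the calculation gives a charge of -0.31 e on O3 at the reactant end of the path and a charge of -0.42 e on O3 at the transition state. On the carbonyl carbon it gives a charge of 0.39 e on C8 at the reactant end of the path and a charge of 0.51 e on C8 at the transition state.

Now the energies. The convention: what follows is electronic energy at ωB97M-V/def2-TZVP on geometries from B3LYP-D3(BJ)/def2-SVP in the gas phase wherever nothing else is named, with each barrier counted from the minimum at the reactant end of the path. The calculation gives a reaction energy of 42.3 kcal/mol in electronic energy between the minima at the two ends of the path at ωB97M-V/def2-TZVP//B3LYP-D3(BJ)/def2-SVP in the gas phase. For the climb it gives a barrier of 82.4 kcal/mol in electronic energy above the minimum at the reactant end of the path at ωB97M-V/def2-TZVP//B3LYP-D3(BJ)/def2-SVP in the gas phase.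

Verdicts, item by item. On the barrier: the blind forecast of 68.0 kcal/mol for the barrier in electronic energy above the minimum at the reactant end of the path at ωB97M-V/def2-TZVP//B3LYP-D3(BJ)/def2-SVP in the gas phase came out 14.4 kcal/mol too low. On the forming bond: the blind forecast of 1.80 Å for C8-O3 at the transition state came out 0.22 Å too long. On the carbon-carbon ring bond: the forecast of 2.25 Å for C1-C8 came out 0.44 Å too long. On the position of the saddle point along the path: the blind forecast that the transition state would be late does not hold: this is a central transition state.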